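Look at the drawing with me: `O=C(CN1CCN(c2ccccc2)CC1)Nc1n[nH]c2c1ccc[n:6]2.[CH3:2][Br:3]>>O=C(CN1CCN(c2ccccc2)CC1)Nc1n[nH]c2c1ccc[n+:6]2[CH3:2].[Br-:3]`. What sits on the reacting atoms? On the left, C2 carries three hydrogens and Br3, and nothing else. N6 is a ring nitrogen of the substrate with no hydrogen on it, bonded to two ring carbons. One of those carbons is shared with the five-membered ring, and it also bears that ring's nitrogen with its hydrogen. The amide side chain, with the phenyl-bearing ring at its far end, is attached to a carbon of the five-membered ring; neither N6 nor its neighbours carry it.

Now, which bonds change? N6-C2 forms and C2-Br3 breaks. In the product N6 bears a positive formal charge and Br3 stands alone as an anion. What happens here is a halide displacement at carbon by the ring nitrogen of a pyridine-type heteroarene.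

What is open? You want the two bond lengths at the transition state, how far each bond has changed, which partner gives electrons, and how high the barrier is.

Take the lengths. The computation gives N6-C2 at 1.91 Å and C2-Br3 at 2.48 Å in the transition structure. How do N6, C2 and Br3 line up in that structure? You find an angle N6-C2-Br3 of 178° in the transition structure. What do you set those lengths beside? The outer pictures of the calculation have C2-Br3 measuring 1.94 Å at the reactant end and N6-C2 at 1.47 Å at the path's product end.

A second measure comes next: GFN2-xTB yielded charges and Wiberg bond orders. What do N6-C2 and C2-Br3 carry at the saddle point? The computed structure has a bond order of 0.39 for N6-C2 in the transition state and a bond order of 0.55 for C2-Br3.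

Which partner gives electrons? The substrate has given up charge at the transition state, and the bromomethane has taken up charge at the saddle point.

And the height? For the energy, barriers start from the separate molecules, as gas-phase electronic energy, where nothing else is named. A neural network potential named OrbMol v2 gave both energies and geometries. For this step the computed value is a 28.8 kcal/mol barrier. The path was traced from one initial conformer. The potential was fitted to ωB97M-V in def2-TZVPD.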